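Start with the ring in which the bonds change, and find its atoms in the reaction as drawn: `C=C/[CH:6]=[N+:3](\C)[CH2-:4].CO[CH:9]=[CH2:8]>>C=C[C@H:6]1[N:3](C)[CH2:4][C@H:9](OC)[CH2:8]1`. At the transition state the reacting atoms form a ring of five, and this saddle point is the exo one. Which five atoms are they? Three come from the molecule drawn on the left: C6, N3 and C4. The other two, C8 and C9, come from the molecule drawn next to it.

Take the left-hand molecule. N3 carries a methyl group and a formal plus charge, and it stands between C6 and C4. C6 is joined to N3 by a double bond and bears a vinyl group. C4 is a methylene end with a formal minus charge. You are looking at a chain of three atoms with two open termini, C6 and C4. Now the other molecule: C9 bears the methoxy group, C8 is a plain methylene end, and a double bond joins the two.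

What has to happen for the ring to close? Each terminus of the three-atom chain must find one end of that double bond, and the product tells you which end goes where. Two bonds form in the same step: C6-C8 forms, and C4-C9 forms. C6-N3 drops to a single bond, and C8-C9 drops to a single bond. N3-C4 is drawn single on both sides. What about the groups outside the ring? The vinyl group stays on C6 with its double bond intact, the methoxy group stays on C9, and the methyl group stays on N3. The formal charges are gone, and you are left with a neutral five-membered ring, a pyrrolidine.

How high is the barrier on the way to this ring?

No structure was relaxed in a solvent: each number there rests on single points at the gas-phase geometries and is set against the gas phase; energies are electronic, at B3LYP-D3(BJ)/def2-SVP, the barrier counted from the complex of the two partners; 0.5 kcal/mol or less counts as about the same. For this step the calculation finds a barrier of 6.0 kcal/mol in the gas phase. Acetonitrile raises the barrier by 1.0 kcal/mol in the conductor-like model and raises it by 1.2 kcal/mol in SMD. Toluene raises the barrier by 0.5 kcal/mol in the conductor-like model and raises it by 0.4 kcal/mol in SMD: both count as about the same as in the gas phase. In the conductor-like model the barrier comes out about the same in acetonitrile and in toluene: 0.5 kcal/mol apart. C6 and C9 are the two ring carbons that carry a substituent in the product as drawn. Charges are IAO charges. The labelled atoms are the five of the ring, C6, N3, C4, C9 and C8: at them C6-C8 and C4-C9 form, while C6-N3 and C8-C9 drop to single bonds. The labelled atoms bear 0.24 e less charge, whatever its sign, at the transition state than at the reactant end of the path. Take 100 steps computed alike whose labelled atoms bear over 0.10 e less charge, signs aside, at the transition state: acetonitrile in the conductor-like model lowers the barrier in 31 of them, leaves it about the same in 37 and raises it in 32; this step is among the 32 with the higher barrier; in SMD acetonitrile raises this step's barrier.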